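The bonds that have to be made and broken can be read off the step as drawn: `CC(C)(C)[C:7]1=[CH:4][C@H:3]2[CH:5]=[CH:10][C@@H:11]1[CH2:8][CH2:1]2>>CC(C)(C)[c:7]1[cH:4][cH:3][cH:5][cH:10][cH:11]1.[CH2:8]=[CH2:1]`. As drawn, from left to right, this step is a retro-Diels-Alder loss of an alkene from a bicyclooctadiene to an arene.

Two bonds break, C3-C1 and C11-C8. All the other changes sit on bonds between atoms that are already joined. The reactant is a neutral bicyclic hydrocarbon, carbon and hydrogen only, with two bridgehead carbons, C3 and C11, each bearing one hydrogen. Three bridges of two carbons each run between these bridgeheads. One bridge is C4 and C7, joined by a double bond. A second is C5 and C10, also joined by a double bond. The third is the saturated bridge of two methylene carbons, with C1 attached to C3 and C8 attached to C11. The reactant has one substituent, a tert-butyl group on C7, and C7 is bonded directly to the bridgehead C11. C4, C5 and C10 each carry one hydrogen.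

The saturated bridge comes away as ethene, `[CH2:8]=[CH2:1]`, in which C8-C1 rises to a double bond and each carbon keeps its two hydrogens. The six carbons that remain stay joined as a six-membered ring, the new benzene ring of tert-butylbenzene, `CC(C)(C)[c:7]1[cH:4][cH:3][cH:5][cH:10][cH:11]1`. C3-C4, C3-C5, C7-C11 and C11-C10 gain double-bond character, and C4-C7 and C10-C5, double as drawn in the reactant, become ring bonds of that benzene ring. C3 and C11 are stereocentres in the reactant; in the product each is a ring carbon bearing one hydrogen. The tert-butyl group stays on C7 throughout.

Counted from the reactant at its lowest located minimum; in this class one molecule passes through the saddle point; all at B3LYP-D3(BJ)/def2-SVP in the gas phase, the geometries and harmonic frequencies too. The energy that vibrations keep at absolute zero, the zero-point energy, differs between starting point and saddle point: that difference is added. 30.3 kcal/mol in electronic energy, 27.6 kcal/mol with zero-point energy: a correction of -2.7 kcal/mol. In the 113 reactions counted for this class the median correction is -2.7 kcal/mol, four in five from -3.0 kcal/mol to -2.5 kcal/mol. A margin of 0.3 kcal/mol around the electronic barrier less 2.7 kcal/mol took in at least four in five of these reactions: keep it for a further reaction. For this reaction the median correction gives 27.6 kcal/mol, the computed barrier 27.6 kcal/mol: a gap of 0.0 kcal/mol, inside the margin.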